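Let us start with what the forecaster had on the board: the drawn structures, the bonds that change, the level, the medium and the question. It had no number from the calculation, so no energy, no distance and no charge. We write the same thing up for ourselves: `[H]/[N:2]=[C:8](C)\[C:6](C)=[C:5](/C)O>>C[C@:8]12[NH:2][C@@:6]1(C)[C@:5]2(C)O`.

Read the left side along the chain. N2 carries a hydrogen and is double-bonded to C8. C8 carries a methyl group and is single-bonded to C6. C6 carries a methyl group and is double-bonded to C5, and C5 carries a methyl group and a hydroxyl group. Now the right side. C5-C8 forms as a new bond and C6-N2 forms as a new bond, while C5-C6 drops to a single bond and C8-N2 drops to a single bond. We count two rings of three atoms on the right: C5, C6 and C8 in one, and N2, C6 and C8 in the other, with the edge between C6 and C8 shared.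

From these structures the forecaster reasoned that two double bonds of a conjugated chain were being traded for two new single bonds. It reasoned that the new bonds would not repay the lost conjugation in so small a bicycle. The forecaster expected no help from the methyl groups on C5, C6 and C8. The forecaster concluded that the product should sit well above the reactant and that the barrier should carry that cost. The forecaster argued that the saddle point of so uphill a step should lie close to the product, and it guessed a late transition state. It pictured both forming bonds as contracted but still short of bonding distance. The forecaster guessed one distance for C5-C8 and one for C6-N2, and it guessed one figure for the barrier.

Now we go to the optimised saddle point, one bond at a time. Start with the new carbon-carbon bond. The optimised structure has a C5-C8 distance of 1.79 Å at the transition state, and the forecast of 2.10 Å for C5-C8 was 0.31 Å too long. For scale, the path ends at a C5-C8 distance of 1.51 Å at the product end of the path.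

Over to the nitrogen side. The calculation places the other new bond at a C6-N2 distance of 2.10 Å at the transition state, and the forecast of 2.00 Å for C6-N2 was 0.10 Å too short, which counts as a hit. We set that beside a C6-N2 distance of 1.49 Å at the product end of the path.

For the look of the saddle point we turn to bond orders, and we fix our terms on the board: the charges are IAO charges and the bond orders are of Wiberg's kind, in the IAO basis, at B3LYP-D3(BJ)/def2-SVP. The two forming bonds come in with a C5-C8 bond order of 0.58 at the transition state and a C6-N2 bond order of 0.57. C5-C8 has covered 62% of the way to its product bond order, and C6-N2 has covered 59% of the way to its product bond order. C5-C8 and C6-N2 are about equally far along at the transition state. The two bonds drawn double on the left stand at a C5-C6 bond order of 1.14 at the transition state and a C8-N2 bond order of 1.21. The two forming bonds have made 61% of their change in bond order on average. The blind forecast that the transition state would be late holds: the saddle point is late. Along the path itself, the path has a single stage.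

Now the charges, each atom taken at both places. At C6 we set -0.14 e on C6 at the reactant end of the path beside 0.00 e on C6 at the transition state. At C8 the pair is 0.18 e on C8 at the reactant end of the path and 0.10 e on C8 at the transition state. At N2 we have -0.45 e on N2 at the reactant end of the path and -0.47 e on N2 at the transition state. At C5 we write 0.23 e on C5 at the reactant end of the path and 0.23 e on C5 at the transition state.

That leaves the energy, and we write down our convention for it: unless something else is named, an energy here is an electronic energy at ωB97M-V/def2-TZVP on geometries from B3LYP-D3(BJ)/def2-SVP in the gas phase, and a barrier is counted from the minimum at the reactant end of the path. Between the two ends, the calculation finds a 43.2 kcal/mol reaction energy in electronic energy between the minima at the two ends of the path at ωB97M-V/def2-TZVP//B3LYP-D3(BJ)/def2-SVP in the gas phase. The climb to the saddle point comes out as a barrier in electronic energy above the minimum at the reactant end of the path at ωB97M-V/def2-TZVP//B3LYP-D3(BJ)/def2-SVP in the gas phase that comes to 93.9 kcal/mol. The blind forecast of 66.0 kcal/mol for the barrier in electronic energy above the minimum at the reactant end of the path at ωB97M-V/def2-TZVP//B3LYP-D3(BJ)/def2-SVP in the gas phase was 27.9 kcal/mol too low.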